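`COC(=O)[CH:1]=[N+:9]=[N-:6].CCS[CH:4]=[CH2:2]`

The ring to hold in mind has five atoms, C1, N9, N6, C4 and C2, and it comes out of this reaction: `COC(=O)[CH:1]=[N+:9]=[N-:6].CCS[CH:4]=[CH2:2]>>CCS[C@H:4]1[N:6]=[N:9][C@H:1](C(=O)OC)[CH2:2]1`. The step drawn here, read from left to right, is a 1,3-dipolar cycloaddition of a diazo compound to an alkene.

Go through the partners one at a time. In `COC(=O)[CH:1]=[N+:9]=[N-:6]`, C1 carries the ester group and one hydrogen and is double-bonded to N9, and N9 is double-bonded to the terminal N6. N9 has the formal plus charge, N6 the formal minus. So C1, N9 and N6 make a chain of three atoms with C1 and N6 as its two ends. In `[CH2:2]=[CH:4]SCC`, C4 carries the ethylthio group and one hydrogen and is double-bonded to C2, a methylene end. Two bonds form: C1-C2 and N6-C4. The ends of the chain thus meet the two alkene carbons, C1 pairing with C2 and N6 pairing with C4. C1-N9 drops to a single bond, and so does C2-C4. N9-N6 is drawn double on both sides of the arrow. In the product `CCS[C@@H:4]1[CH2:2][C@@H:1](C(=O)OC)[N:9]=[N:6]1` the ring reads C1, C2, C4, N6, N9 and back to C1, with the ester group on C1, the ethylthio group on C4, and no formal charge on N9 or N6. C1 and C4 are both stereocentres there, each with one hydrogen, and C2 is the ring's methylene between them. The ethyl group on sulfur and the methyl of the ester stay as they are in the drawing.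

Conventions for what comes: here the level is B3LYP-D3(BJ)/def2-SVP in the gas phase, energies are told in electronic energy and a barrier is measured from the complex of the two partners, save where something else is named. The bond orders are of Wiberg's kind, in the IAO basis and the charges are IAO charges.

How far have the two forming bonds come at the transition state? Early or late is judged here by the bond orders: on average the two forming bonds have come 36% of their way at the transition state (early under 40%, late over 60%), which makes it early; the place on the way, in per cent of the stretch, is a second measure. And where does the transition state lie on the stretch? The transition state lies at 38% of the stretch of the path in which the bonds change. The atoms to look at there are C1 with C2 and N6 with C4: the point at 38% of the stretch of the path in which the bonds change has an electronic energy at B3LYP-D3(BJ)/def2-SVP in the gas phase of 21.9 kcal/mol above the complex of the two partners, with 2.16 Å for C1-C2 (bond order 0.39), 2.28 Å for N6-C4 (0.31).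

How high is the barrier? The calculation gives a barrier of 21.9 kcal/mol at B3LYP-D3(BJ)/def2-SVP in the gas phase, in electronic energy, above the complex of the two partners. Beside it stands a barrier of 24.0 kcal/mol at ωB97M-V/def2-TZVP//B3LYP-D3(BJ)/def2-SVP in the gas phase, in electronic energy, above the complex of the two partners.

The path runs in one stage. Then C1-C2 and N6-C4 once again: the point at 77% of the stretch of the path in which the bonds change has an electronic energy at B3LYP-D3(BJ)/def2-SVP in the gas phase of 0.9 kcal/mol above the complex of the two partners, with 1.69 Å for C1-C2 (bond order 0.89), 1.92 Å for N6-C4 (0.72). At 77% of that stretch the path is not yet at its end: the energy there lies 20.2 kcal/mol above the minimum at the product end of the path. The step has a -19.3 kcal/mol reaction energy at B3LYP-D3(BJ)/def2-SVP in the gas phase, in electronic energy, between the minima at the two ends of the path. B3LYP-D3(BJ)/def2-SVP puts this step's reaction energy too high: on the same geometries ωB97M-V/def2-TZVP gives -27.1 kcal/mol.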